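Let us put the reaction on the board: `c1c(F)c(cc2c1OCC(N2C[C:8]#[CH:5])=O)N1C(=O)c2c(c(ccc2)F)C1=O.C(c1ccc(F)cc1)[N:2]=[N+:1]=[N-:3]>>c1cc(C[n:2]2[c:8](CN3c4c(OCC3=O)cc(c(N3C(=O)c5c(cccc5F)C3=O)c4)F)[cH:5][n:3][n:1]2)ccc1F`. We begin with the groups on the reacting atoms of the substrate. C5 carries one hydrogen and nothing else. C8 carries a methylene group, and that methylene is bonded to a ring amide nitrogen. The ring system beyond it bears a fluorine and a phthalimide group with a fluorine of its own. In the fluorobenzyl azide, N2 carries the benzylic methylene group, N1 is the central nitrogen, and N3 is the terminal nitrogen, with no other group on it.

Now the changes we can read from the drawing. C5-N3 forms and C8-N2 forms. The product holds a new five-membered ring. C5-C8 is drawn as a triple bond in the substrate, N2-N1 and N1-N3 are drawn as double bonds in the azide, and in the product all three lie inside the ring. The methylene on C8 and the methylene on N2 stand on neighbouring ring atoms there.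

The drawing shows a cycloaddition of an azide to a terminal alkyne that gives the 1,5-triazole.

That leaves us with some open questions. How long are the two new bonds at the saddle point, and which of them is the longer? How much bonding remains in the alkyne and in the azide there? Behind both geometries and energies stands OrbMol v2 (a neural network potential). The potential imitates ωB97M-V with def2-TZVPD. Geometries and energies both carry a correction from a small network trained on similar steps at the potential's target DFT level.

Take the distances. C8-N2 at the saddle, 2.16 Å, is longer than C5-N3, 2.12 Å. On the product side, the calculation shows C5-N3 at 1.36 Å at the end of the path and a C8-N2 distance of 1.35 Å at the path's end.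

Next we turn to the bonding at the saddle point. Before we go on, GFN2-xTB gave the Wiberg bond orders and the charges. The new bonds show a C5-N3 bond order of 0.29 in the transition structure and a C8-N2 bond order of 0.24. The alkyne carbons show a C5-C8 bond order of 2.58. Along the azide chain we read an N2-N1 bond order of 1.48 and an N1-N3 bond order of 2.06.

How high is the climb, then? For the energies, gas-phase electronic energy is meant, counted from the partners' complex. This step carries a 23.9 kcal/mol barrier. A single arrangement and conformer of the partners was followed, and a lower one is not ruled out.

And what separates the two sides of the step? The calculation places them at a -71.5 kcal/mol reaction energy, between the two end minima.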